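What sits at the reacting atoms? In `C[C:7](C)([S@+:8](c1ccc(Br)cc1)[CH2-:9])[CH3:5]`, the sulfur S8 bears a formal positive charge and carries a para-bromophenyl group, the tert-butyl group through its quaternary carbon C7, and the methylene carbon C9, which bears a formal negative charge. C5 is one of the three methyl carbons on C7, and H5 is one of the hydrogens on C5.

What stands on the other side? There are two molecules: `Brc1ccc([S:8][CH3:9])cc1`, an aryl methyl sulfide, and `C[C:7](C)=[CH2:5]`, the alkene isobutene.

The step drawn here, read from left to right, is an alpha',beta elimination of a free sulfonium ylide over five centres, the ylide carbon taking the beta hydrogen, giving an alkene and a sulfide.

Which bond is new? One bond forms, H5-C9, and it turns the methylene carbon C9 of the ylide into the methyl carbon of the sulfide.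

Which bonds are gone? Two break: H5-C5 and C7-S8. With the loss of C7-S8, the tert-butyl skeleton parts from the sulfur, and the two products separate.

What becomes of the carbons that lose these bonds? C5-C7 rises to a double bond, the double bond of the alkene, with C5 as its methylene end.

How are the two carbons of the hydrogen transfer linked? C7 and S8 stand between C5 and C9, so H5 passes between two carbons joined through these two atoms.

What becomes of the formal charges? The reactant holds them on the neighbouring atoms S8 and C9, and on the product side both atoms are formally uncharged.

The class is one in which one molecule becomes two; for both reaction energies the reactant side's energy is taken off the product side's: a difference between the separate, relaxed molecules of the two sides; the geometries, the harmonic frequencies and the energies all come from one level, B3LYP-D3(BJ)/def2-SVP in the gas phase; each species counts as an ideal gas at 1 atm, 298.15 K; what is called the entropy term is minus the temperature times the change of entropy: plus where entropy is lost, minus where it is gained. A correction of -13.6 kcal/mol leads from this step's reaction energy of -33.0 kcal/mol in electronic energy to -46.6 kcal/mol in free energy. The entropy term alone comes to -12.8 kcal/mol: two molecules move and turn freely where one did, and what was vibration is now free motion; the rest of the correction, -0.8 kcal/mol, is zero-point energy and thermal enthalpy. Over all 8,900 computed steps in which one molecule becomes two, whatever their class, none larger than 27 non-hydrogen atoms, the median correction is -15.2 kcal/mol, four in five from -17.1 kcal/mol to -13.4 kcal/mol; for a similar step of a class not counted here the rule by the count of molecules says: take 15.2 kcal/mol off its electronic reaction energy; margin 1.9 kcal/mol. The margin is too narrow for some kinds of splitting, though, which take off about 18 kcal/mol. For the 62 steps counted in this class alone the correction has a median of -13.0 kcal/mol and spans -13.9 kcal/mol to -12.0 kcal/mol in four cases of five; this step lies inside that range. For a further step of the class: take 13.0 kcal/mol off its electronic reaction energy to obtain the one in free energy; margin 1.0 kcal/mol (how far that range reaches from its median: at least four in five of the counted steps stay within that margin); a margin here is on the correction alone, not on the reaction energy's own accuracy. On this step the rule by the count of molecules gives -48.2 kcal/mol against -46.6 kcal/mol computed: 1.6 kcal/mol apart, inside the count's margin of 1.9 kcal/mol. By the class's median, -33.0 kcal/mol less 13.0 kcal/mol, the estimate for this step is -46.0 kcal/mol: a gap of 0.6 kcal/mol to the computed -46.6 kcal/mol, inside the class's margin of 1.0 kcal/mol; the nearer estimate is the class's.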